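As drawn in `O=[C:1]1[O:11][C@H:2]2[CH:3]=[CH:4][C@:9]1(Cl)[CH:5]=[C:8]2c1ccccn1>>O=[C:1]=[O:11].Cl[c:9]1[cH:4][cH:3][cH:2][c:8](-c2ccccn2)[cH:5]1`, a chlorine atom sits on C9, one of the two ring carbons that lose a bond, and a pyridyl group, attached through the carbon next to its nitrogen, sits on C8, the neighbour of the other such carbon, C2. C2 bears a hydrogen atom and O11, while C9 has no hydrogen atom. The reactant is one molecule whose carbon skeleton contains a six-membered ring with two carbon-carbon double bonds. C2 and C9 are not adjacent in that ring: they are linked on one side through C3 and C4, on another through C8 and C5, and on a third through O11 and the carbonyl carbon C1. C5, the ring carbon between C9 and C8, bears a hydrogen atom, as do C3 and C4; C5 is doubly bound to C8, and C3 to C4. In the reaction two bonds break, C9-C1 and C2-O11, and the link through C1 and O11 departs as carbon dioxide, in which O11-C1 rises to a double bond. The carbon ring becomes a benzene ring, in which C9 now bears the chlorine atom alone and C2 its hydrogen atom alone. We have computed 30 reactions of this reaction's class ourselves and counted them into a card (a summary in numbers, counted over reactions of one class); as drawn, each of them is a retro-Diels-Alder loss of carbon dioxide from the bicyclic adduct of a 2-pyrone and an alkyne; these reactions all start from the adduct of a 2-pyrone with one group at position 3, and a terminal alkyne; each holds 16 to 22 non-hydrogen atoms in all. The level is ωB97M-V/def2-TZVP//B3LYP-D3(BJ)/def2-SVP in the gas phase, the energies are electronic, and a barrier counts from the minimum at the reactant end of the path. Half of the card's barriers lie under 18.9 kcal/mol, half over it; the middle eight tenths reach from 17.3 kcal/mol to 20.0 kcal/mol. How far the median of the others carries as an estimate, the members show: left out in turn and given it, they are missed by 0.7 kcal/mol on the mean; for 97% of them it lies within two kcal/mol. The other members' median gives this reaction 18.9 kcal/mol. 18.7 kcal/mol is the barrier from this reaction's own calculation. This reaction's barrier falls inside the span of eight of ten of the card's barriers. 0.2 kcal/mol too high: so the estimate came out, a miss smaller than the card's mean error of 0.7 kcal/mol. At the saddle point, for C9-C1 the card's middle eight tenths run from 1.76 Å to 1.84 Å, the card's estimate is 1.79 Å, the calculated length 1.83 Å; for C2-O11 the card's middle eight tenths run from 1.86 Å to 1.92 Å, the card's estimate is 1.90 Å, the calculated length 1.86 Å.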